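Which bonds does the step `[cH:8]1[cH:5][n:10][n:1][cH:6][n:2]1.c1ccc(C[CH:7]=[CH2:3])cc1>>c1ccc(C[C@@H:7]2[C@H:6]3[N:1]=[N:10][C@H:5]([CH:8]=[N:2]3)[CH2:3]2)cc1` make, and where does it stand within its class?

On the left, C5 and C6 each carry one hydrogen and stand opposite each other in the ring: C5 has the ring neighbours C8 and N10, and C6 has the ring neighbours N1 and N2. In the alkene, C3 is a methylene end, and C7 carries one hydrogen and a benzyl group. The step drawn here, read from left to right, is a Diels-Alder reaction of an azine with an alkene.

The azine is a six-membered ring of three carbons and three nitrogens. Within it, N1 and N10 are neighbours, and N2 stands between C6 and C8. The alkene is allylbenzene, a phenyl ring linked through a methylene group to C7.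

The right side is one bicyclic molecule. Its bridgeheads are C5 and C6, and three bridges of two atoms each run between them: N10 and N1, C8 and N2, C3 and C7. Two bonds form, C5-C3 and C6-C7, and no bond breaks. The methylene carbon C3 is bonded to C5, which has one nitrogen and one carbon as ring neighbours. The benzyl-bearing carbon C7 is bonded to C6, which sits between two nitrogens. C3-C7 drops to a single bond. N10-N1 rises to a double bond, and so does C8-N2. C5-N10, N1-C6, C8-C5 and C6-N2 each drop to a single bond. The product is drawn with a defined configuration at C5, C6 and C7.

All energies are electronic energies in the gas phase; each reaction energy is taken between the separate, relaxed molecules of the two sides; both levels are run on one set of geometries, from B3LYP-D3(BJ)/def2-SVP. At B3LYP-D3(BJ)/def2-SVP this step's reaction energy is -18.0 kcal/mol; at ωB97M-V/def2-TZVP it is -20.9 kcal/mol; that is a shift of -2.9 kcal/mol. Within the class, over 586 counted steps, the median shift is -3.8 kcal/mol and eight of ten fall between -5.1 kcal/mol and -2.7 kcal/mol; among those counted, this step lies inside that span. As to a further step of the class, its reaction energy at B3LYP-D3(BJ)/def2-SVP less 3.8 kcal/mol stands for the one at ωB97M-V/def2-TZVP, usually to within 1.3 kcal/mol, as far as that span reaches from the median; that margin is on the change of level alone. On this step: -18.0 kcal/mol less 3.8 kcal/mol gives -21.8 kcal/mol; at ωB97M-V/def2-TZVP the calculation gives -20.9 kcal/mol; the two values lie 0.9 kcal/mol apart, inside the margin.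

How often such an estimate holds was counted on some computed cases of the class; for further cases it may hold less often.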